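Bonds to make and break, read off the drawing `[N-:3]=[N+:6]=[O:2].Clc1cccc(C[C:4]#[CH:1])c1>>Clc1cccc(C[c:4]2[n:3][n:6][o:2][cH:1]2)c1`: the two to make are O2-C1 and N3-C4. As drawn, from left to right, this step is a 1,3-dipolar cycloaddition of nitrous oxide to an alkyne. Nitrous oxide is the small partner, a chain of three atoms with N6 in the middle and N3 and O2 at its ends. N3 carries the formal negative charge, N6 the formal positive one, and O2 is uncharged. Both links of the chain are drawn double. The other partner is a benzene ring with a chlorine on it and, meta to the chlorine, a methylene group that leads to the alkyne. C4 is the inner alkyne carbon, bonded to that methylene; C1 is the outer one and carries a hydrogen. C1-C4 is drawn triple. On the product side stands one molecule: O2 is bonded to C1 and N3 to C4, which closes a five-membered ring of C1, C4, N3, N6 and O2. That ring carries no formal charges. What is gone, as drawn, is the double bonds of the chain and the triple bond: O2-N6, N6-N3 and C1-C4 appear as ring bonds in the product. The ring's hydrogen sits on C1, and the methylene, with the chlorinated benzene ring attached to it, sits on C4. A reaction energy is the difference between the separate, relaxed molecules of the two sides; electronic energies in the gas phase are used throughout; the geometries come from B3LYP-D3(BJ)/def2-SVP and stay the same at both levels. This step's reaction energy is -45.1 kcal/mol at B3LYP-D3(BJ)/def2-SVP and -39.9 kcal/mol at B3LYP-D3(BJ)/def2-TZVP; the shift is +5.2 kcal/mol. Within the class, over 119 counted steps, the median shift is +5.8 kcal/mol, with eight of ten between +5.3 kcal/mol and +6.3 kcal/mol; among those counted, this step lies under that span. For a further step of this class, add 5.8 kcal/mol to the value at B3LYP-D3(BJ)/def2-SVP, and the result estimates that step's reaction energy at B3LYP-D3(BJ)/def2-TZVP; 0.5 kcal/mol is the margin (how far that span reaches from its median); it is the shift's spread that the margin measures: how near either level comes to the true value is another matter. This step by the rule: -45.1 kcal/mol plus 5.8 kcal/mol comes to -39.3 kcal/mol, against -39.9 kcal/mol at B3LYP-D3(BJ)/def2-TZVP; the two values lie 0.6 kcal/mol apart, outside the margin; the rule aside, 5.2 kcal/mol separates the value at B3LYP-D3(BJ)/def2-SVP from the value at B3LYP-D3(BJ)/def2-TZVP.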